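`CC(O)[N+:3](C)([O-:9])[CH3:1]`

Note to self, start at the atoms: N3 carries a formal plus charge and four groups, namely the methyl carbon C1, a second methyl group, O9 with its formal minus charge, and a carbon bearing a hydroxyl group, a methyl group and one hydrogen. The step as drawn: `CC(O)[N+:3](C)([O-:9])[CH3:1]>>CC(O)[N:3](C)[O:9][CH3:1]`. A carbon-oxygen bond forms and a carbon-nitrogen bond breaks: this step and the other members of its class, steps that start from one molecule, taken from a public data set and computed anew, share this pattern of bonds. The sorting looks at the changing bonds and at which of them share an atom, at nothing beyond in the molecule; the members hold up to 10 non-hydrogen atoms.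

The reactant is an amine oxide, one molecule with its two formal charges on neighbouring atoms. Three atoms do the reacting here: C1, N3 and O9. C1 has three hydrogens, and N3 is its sole bonded heavy atom. O9 has N3 as its sole bonded neighbour. Two bonds change, and both sit at C1: C1-N3 breaks and C1-O9 forms. N3 and O9 are directly bonded in the reactant, so C1 passes from one end of that nitrogen-oxygen link to the other, within one molecule. The product carries no formal charges, and what is new in it is a methoxy group: O9 now bears C1 as well as N3, and N3 now bears three groups.

Counted from the minimum at the reactant end of the path: electronic energies, gas phase, geometries from B3LYP-D3(BJ)/def2-SVP throughout. This step's barrier reads 66.0 kcal/mol at M06-2X/def2-TZVP and 63.5 kcal/mol at ωB97M-V/def2-TZVP, a move by -2.5 kcal/mol. For that change the class's median is -2.1 kcal/mol over 145 steps computed alike; eight of ten lie between -3.2 kcal/mol and +0.1 kcal/mol; this step lies inside that span. The class moves by -2.1 kcal/mol in the median, by less than its allowance; on a single step the median may help or not; for a next step computed alike expect the barrier at ωB97M-V/def2-TZVP within 2.2 kcal/mol of its barrier at M06-2X/def2-TZVP plus the class's median: in the class itself that held for eight of ten or more of the steps. Two distances for this step: 2.5 kcal/mol between its barriers at M06-2X/def2-TZVP and at ωB97M-V/def2-TZVP as they stand, 0.4 kcal/mol once the median is added (63.9 kcal/mol): the latter is within the allowance. The 145 steps counted include this step.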